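`O=C(NC[CH3:2])[CH:7]=[C:5]=O`

Bonds to make: C2-C5 and C7-H2; bond to break: C2-H2; all of it drawn in `O=C(NC[CH3:2])[CH:7]=[C:5]=O>>O=C1NC[CH2:2][C:5](=O)[CH2:7]1`. A carbon-carbon bond forms, a carbon-hydrogen bond forms, a carbon-hydrogen bond breaks and a carbon-carbon double bond becomes a single bond: this step and the other members of its class, steps that start from one molecule, taken from a public data set and computed anew, share this pattern of bonds. The sorting looks at the changing bonds and at which of them share an atom, at nothing beyond in the molecule; the members hold up to 9 non-hydrogen atoms.

The reactant is a single molecule, a secondary amide. Its nitrogen bears an ethyl group and its carbonyl carbon bears a ketene unit. C2 is the methyl end of that ethyl group: it carries three hydrogens, H2 among them, and its one carbon neighbour is the methylene carbon on nitrogen. C7 is the terminal carbon of the ketene unit: it carries one hydrogen and is bonded to the amide carbonyl carbon and, by a double bond, to C5. C5 is the central ketene carbon, with no hydrogen and with double bonds to C7 and to its oxygen. C2-H2 breaks and C7-H2 forms. C2-C5 forms between the methyl end and the central ketene carbon, and C7-C5 drops to a single bond. At the saddle point the reacting atoms C2, H2, C7 and C5 form a ring of four atoms. The product is a six-membered ring, closed by the new C2-C5 bond, with the amide unit in the ring. C5 is now a ketone carbon, and C2 and C7 are each methylene carbons.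

Measured from the minimum at the reactant end of the path, the two barriers share one level, B3LYP-D3(BJ)/def2-SVP, which also gave geometries and harmonic frequencies; the gas counts as ideal, 1 atm, 298.15 K; in this class one molecule passes through the saddle point. A free energy of activation holds more than the electronic barrier: the changes in zero-point energy and thermal enthalpy, and the entropy change times minus the temperature. This step's barrier goes from 65.5 kcal/mol in electronic energy to 64.7 kcal/mol in free energy: by -0.8 kcal/mol. -3.0 kcal/mol is the median correction over 53 of the class's steps, and -4.1 kcal/mol to -1.1 kcal/mol holds four in five of them; the step told here lies over that range. A margin of 1.9 kcal/mol around the electronic barrier less 3.0 kcal/mol took in at least four in five of these steps: keep it for a further step. Applied here the rule yields 62.5 kcal/mol, the calculation 64.7 kcal/mol; that leaves 2.2 kcal/mol, which is outside the margin.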